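`CC[C:3](=[O:1])[CH-:7][N+:6]#[C:4]C(F)F`

What does the ring closure do when the group on C4 is changed from cyclopropyl to difluoromethyl? I start from the drawing, as I do with any substrate. The difluoromethyl case runs `CC[C:3](=[O:1])[CH-:7][N+:6]#[C:4]C(F)F>>CC[c:3]1[o:1][c:4](C(F)F)[n:6][cH:7]1`. The cyclopropyl case starts from `CCC(=O)[CH-][N+]#CC1CC1` and ends at `CCc1cnc(C2CC2)o1`, and the varied group is the one difference between the two.

Walk along the starting material. The ketone carbon C3 carries O1 and is joined to C7. C7 carries the formal negative charge and is joined to N6, which carries the formal positive charge, and N6 is triply bonded to C4. Oxygen O1 has to reach C4, and C4-O1 is the bond that forms. As drawn, C3-O1 drops to a single bond, C4-N6 drops from a triple to a double bond and C7-C3 gains double-bond character. The product is a five-membered ring carrying an ethyl group and the varied group.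

The varied group sits directly on C4, an atom that gains a bond in this step. Three things are worth asking. Does the change move the barrier, and which way? Does the new bond look the same at the transition state in the two cases? And where does each reaction end up?

Some housekeeping for the energies: the level is ωB97M-V/def2-TZVP//B3LYP-D3(BJ)/def2-SVP in the gas phase, the energies are given in electronic energy and a barrier is counted from the reactant at its lowest located minimum, unless something else is named. For the change on C4, going from the cyclopropyl member to the difluoromethyl member raises the barrier in electronic energy above the reactant at its lowest located minimum at ωB97M-V/def2-TZVP//B3LYP-D3(BJ)/def2-SVP in the gas phase by 1.8 kcal/mol, from 1.2 kcal/mol to 3.0 kcal/mol.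

Next come the two transition states. The bond to check is C4-O1, on the carbon that carries the varied group. In the calculation, C4-O1 at the transition state of the cyclopropyl member, 2.51 Å, is longer than that bond at the transition state of the difluoromethyl member, 2.37 Å. How far along is that bond? Here bond orders are Wiberg bond orders in the IAO basis, at B3LYP-D3(BJ)/def2-SVP, and the share of its change in bond order that C4-O1 has made at the transition state of the cyclopropyl member, 10%, and that at the transition state of the difluoromethyl member, 14%, are about the same. For the position along the path, the transition state is early in both members.

Where does each reaction end? The reaction energy in electronic energy between the reactant and the product, each at its lowest located minimum at ωB97M-V/def2-TZVP//B3LYP-D3(BJ)/def2-SVP in the gas phase for the difluoromethyl member, -49.8 kcal/mol, is lower than that for the cyclopropyl member, -46.7 kcal/mol. For a second look at the two barriers, the barrier in electronic energy above the reactant at its lowest located minimum at B3LYP-D3(BJ)/def2-SVP in the gas phase for the cyclopropyl member, 2.8 kcal/mol, and that for the difluoromethyl member, 3.6 kcal/mol, are about the same.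

And how does the barrier line up with the C4-O1 distance at the transition state?

In this pair the lower barrier in electronic energy above the reactant at its lowest located minimum at ωB97M-V/def2-TZVP//B3LYP-D3(BJ)/def2-SVP in the gas phase goes with the longer C4-O1 distance at the transition state.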